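Which atoms change partners when this boron compound meets ethyne, and what does each molecule look like on either side?

Let us take it slowly and start from the groups on the reacting atoms, as the drawing has them: `[CH:3]#[CH:5].CC(=O)OCO[BH:1]OCOC(C)=O>>CC(=O)OCO[B:1](OCOC(C)=O)[CH:3]=[CH2:5]`.

As drawn, from left to right, this step is a hydroboration of an alkyne by a free monomeric borane, boron and hydrogen adding to one side over four centres.

On the left stand two molecules. The small one, ethyne, is two carbons, C3 and C5, joined by a triple bond, and each carbon bears one hydrogen beside its partner carbon. Both carbons of ethyne look alike, so the labels alone tell them apart on this side. The other molecule has boron, B1, at its centre, and B1 is bonded to three atoms: the hydrogen H1 and two oxygens. Each of those oxygens starts the same chain. The oxygen is bonded to a methylene carbon, that carbon to a second oxygen, and that second oxygen to the carbonyl carbon of an acetyl group. The two groups on boron are therefore identical acetoxymethoxy groups.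

On the right stands one molecule, made of every atom of the two on the left. The four centres are B1, H1, C3 and C5. Two bonds are new on this side: C3-B1 and C5-H1. One bond is gone: B1-H1, as H1 passes from B1 to C5. C3-C5, a triple bond on the left, is a double bond on the right. B1 is now bonded to C3 and the two oxygens. C3 bears B1 and its own hydrogen, while C5 bears the former H1 and its own hydrogen, which makes it a methylene end.

Electronic energies in the gas phase are used throughout; reaction energies are differences between the separate, relaxed molecules of the two sides; one set of geometries, optimised at B3LYP-D3(BJ)/def2-SVP, serves both levels.

This step's reaction energy reads -53.8 kcal/mol at B3LYP-D3(BJ)/def2-SVP and -48.5 kcal/mol at ωB97M-V/def2-TZVP: the reaction energy shifts by +5.3 kcal/mol.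

In this class, with 104 steps counted, the shift has a median of +3.6 kcal/mol, eight of ten from +2.8 kcal/mol to +4.4 kcal/mol; this step, one of those counted, lies over that span.

For a further step in this class, its reaction energy at B3LYP-D3(BJ)/def2-SVP plus 3.6 kcal/mol stands for the one at ωB97M-V/def2-TZVP, give or take 0.8 kcal/mol, as far as that span reaches from the median; what the margin covers is the shift's spread among the counted steps, not the error of either level.

This step by the rule: -53.8 kcal/mol plus 3.6 kcal/mol comes to -50.2 kcal/mol; at ωB97M-V/def2-TZVP the calculation gives -48.5 kcal/mol, 1.7 kcal/mol away, outside the margin.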